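`CC[C:3](=[O:7])/[C:6](Cl)=[C:5](/C)[O:2][SiH:1](C)C`

The bond O7-Si1 has to form and the bond O2-Si1 has to break. In the reactant `CC[C:3](=[O:7])/[C:6](Cl)=[C:5](/C)[O:2][SiH:1](C)C`, Si1 carries two methyl groups and one hydrogen and is attached to O2. O2 is bonded to C5, which also bears a methyl group and is joined by a double bond to C6. C6 bears the chlorine atom and is bonded to C3, the carbonyl carbon, which carries the ethyl group and the oxygen O7. The double bonds change places in the same step: C5-O2 rises to a double bond, C3-C6 rises to a double bond, O7-C3 drops to a single bond, and C6-C5 drops to a single bond. The product `CC/[C:3]([O:7][SiH:1](C)C)=[C:6](\Cl)[C:5](C)=[O:2]` carries the silyl group on O7. The step drawn here, read from left to right, is a 1,5-shift of a silyl group between the two oxygens of a silyl enol ether of a 1,3-dicarbonyl compound.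

The saddle point and the minima on both sides were optimised at B3LYP-D3(BJ)/def2-SVP in the gas phase, and every other level named here is a single point on those geometries. How high is the barrier for the passage of Si1 from O2 to O7? How far does that number differ from one level to another? What follows is electronic energy at B3LYP-D3(BJ)/def2-SVP in the gas phase wherever nothing else is named, with each barrier counted from the reactant at its lowest located minimum. For this passage, the calculation at the level of the geometry arrives at a 7.1 kcal/mol barrier in electronic energy above the reactant at its lowest located minimum at B3LYP-D3(BJ)/def2-SVP in the gas phase. The first of the single points gives a 9.4 kcal/mol barrier in electronic energy above the reactant at its lowest located minimum at M06-2X/6-311+G(d,p)//B3LYP-D3(BJ)/def2-SVP in the gas phase. The second single point yields a 7.0 kcal/mol barrier in electronic energy above the reactant at its lowest located minimum at ωB97M-V/def2-TZVP//B3LYP-D3(BJ)/def2-SVP in the gas phase.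

Now the two sides of the step. They are isomers, each with Si1 on one oxygen and a carbonyl group at the other. On the left the ethyl group stands on the carbonyl carbon C3, and on the right the methyl group stands on the carbonyl carbon C5. What energy separates them? The level of the geometry returns a 0.3 kcal/mol reaction energy in electronic energy between the separate, relaxed molecules of the two sides at B3LYP-D3(BJ)/def2-SVP in the gas phase. The first single point gives a 0.0 kcal/mol reaction energy in electronic energy between the separate, relaxed molecules of the two sides at M06-2X/6-311+G(d,p)//B3LYP-D3(BJ)/def2-SVP in the gas phase. The second yields a -0.1 kcal/mol reaction energy in electronic energy between the separate, relaxed molecules of the two sides at ωB97M-V/def2-TZVP//B3LYP-D3(BJ)/def2-SVP in the gas phase.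

What remains is the size of each shift in the barrier, taken in the same order of levels. Set against B3LYP-D3(BJ)/def2-SVP, M06-2X/6-311+G(d,p)//B3LYP-D3(BJ)/def2-SVP raises the barrier, counted from the reactant at its lowest located minimum, by 2.3 kcal/mol, both in electronic energy in the gas phase. Set against B3LYP-D3(BJ)/def2-SVP, ωB97M-V/def2-TZVP//B3LYP-D3(BJ)/def2-SVP moves the barrier, counted from the reactant at its lowest located minimum, by 0.2 kcal/mol, which counts as about the same, both in electronic energy in the gas phase.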